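Notes to self on this rearrangement, starting from `C/[CH:3]=[CH:5]/[CH2:9][CH2:6]/[CH:4]=[CH:2]/Br` and ending at `C[C@@H:3]([CH:5]=[CH2:9])[C@@H:2](Br)[CH:4]=[CH2:6]`. Reading the drawn structures: the chain holds two alkenes joined by a two-carbon saturated link. C3 carries a methyl group and is double-bonded to C5. C2 carries the bromine and is double-bonded to C4. Between the alkenes sit the methylene carbons C9 and C6, single-bonded to each other. In the product, C3 and C2 are both saturated stereocentres bonded to each other, still holding the methyl group and the bromine, and each has a vinyl group next to it.

The bookkeeping of bonds is this. C3-C2 forms. C9-C6 breaks. C5-C9 rises to a double bond, and C6-C4 rises to a double bond. C3-C5 drops to a single bond, and C4-C2 drops to a single bond. At the transition state the reacting atoms form a ring of six atoms, in a chair shape.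

What would one expect from the structures alone? The forecaster reasoned that a cyclic shift of six electrons in a chair ring should go through a single transition state with no intermediate. It reasoned that the alkenes give up their substituents on the way to the product, so the product should be the less stable side. The forecaster inferred that the transition state should therefore look like the product and come late on the path. The forecaster argued that substituents on the bond-forming ends should let C9-C6 stretch while C3-C2 is still long, so that breaking would run ahead of forming. For the barrier, the forecaster thought that the unfavourable energy balance and the end substituents should push it somewhat above that of simple open-chain relatives.

Now along the path. Conventions up front: energies are given in electronic energy at B3LYP-D3(BJ)/def2-SVP in the gas phase, unless something else is named, and a barrier is counted from the minimum at the reactant end of the path. Also, by bond order is meant the Wiberg bond order in the IAO basis, by charge the IAO charge.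

The things to watch are the two sigma bonds, the one being made and the one being given up. Near the reactant end of the stretch, at 4% of the stretch of the path in which the bonds change the electronic energy at B3LYP-D3(BJ)/def2-SVP in the gas phase is 11.2 kcal/mol above the minimum at the reactant end of the path, with C3-C2 at 2.53 Å (bond order 0.06), C9-C6 at 1.63 Å (0.92). Where does the top of the path lie? The calculation says that the transition state comes at 51% of the stretch of the path in which the bonds change. On that position, the blind forecast that the transition state would be late does not hold: judged by how far the bond changes have come, the transition state is central.

How high is the top? The path's own value is a barrier of 33.6 kcal/mol in electronic energy above the minimum at the reactant end of the path at B3LYP-D3(BJ)/def2-SVP in the gas phase. A single-point energy on the same geometries yields a barrier of 39.3 kcal/mol in electronic energy above the minimum at the reactant end of the path at ωB97M-V/def2-TZVP//B3LYP-D3(BJ)/def2-SVP in the gas phase. For the height, the blind forecast of 37.0 kcal/mol for the barrier in electronic energy above the minimum at the reactant end of the path at B3LYP-D3(BJ)/def2-SVP in the gas phase lies 3.4 kcal/mol over the calculated value.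

Next question: what is the sequence of the two sigma bonds? The blind forecast that C9-C6 would change before C3-C2 along the path stays open: the calculation does not settle it.

Then the shape of the profile. The forecast that the path would run in one stage holds: the path runs in one stage.

Last, look at the same two distances and bond orders near the product end, where at 97% of the stretch of the path in which the bonds change the electronic energy at B3LYP-D3(BJ)/def2-SVP in the gas phase is 14.1 kcal/mol above the minimum at the reactant end of the path, with C3-C2 at 1.62 Å (bond order 0.92), C9-C6 at 2.58 Å (0.05).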